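Notes to self on the step `C[C@H:5]([C:4]#[N:9])[CH2:3][CH2:2]O>>C[CH:5]=[C:4]=[N:9][C@@H:2](O)[CH3:3]`. The forecaster could see the two drawn structures, the list of bonds that change and the kind of calculation that would be asked for. It could see no length, no bond order, no charge and no energy.

What the drawings say on their own. The reactant `C[C@H:5]([C:4]#[N:9])[CH2:3][CH2:2]O` has a cyano group on C5, a methylene C3 next to it, and the hydroxyl-bearing C2 behind that. In the product `C[CH:5]=[C:4]=[N:9][C@H:2]([CH3:3])O` the nitrogen N9 is bonded to C2, and C3 is a methyl carbon that carries the former H2. Two bonds form and two bonds break between the two pictures. C3-H2 forms. C2-N9 forms. C2-H2 breaks. C5-C3 breaks. The reacting atoms close a ring of six at the saddle point, namely C2, C3, C5, C4, N9 and H2.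

Now the forecast, kept short. The forecaster reasoned that breaking a carbon-carbon single bond, shifting a hydrogen and bonding the nitrile nitrogen to a saturated carbon would demand much reorganisation at once. It thought the hydroxyl group on C2 and the methyl group on C5 would give only weak help. The forecaster judged that the product would be costly, so the step should run uphill. The forecaster concluded that the transition state should be late, and that the barrier should be very high. For the geometry it expected C5-C3 to be well stretched. It expected C2-N9 to be fairly short, with the new bond to nitrogen largely made and the old carbon-carbon bond largely gone.

The saddle point and the energies at B97-D3/def2-mSVP are those of the data set of Grambow, Pattanaik and Green: electronic energies in the gas phase, each side as the set optimised it. The set checked that the motion of the imaginary mode fits the bonds that change and reports no path followed down from the saddle point. Bond orders (Wiberg, IAO basis) and IAO charges are ours, at B3LYP-D3(BJ)/def2-SVP on the set's geometries, as is any energy named at that level.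

Geometry of the saddle point comes next in my notes. The calculation gives C3-H2 at 1.30 Å and C2-N9 at 2.38 Å and C2-H2 at 1.38 Å and C5-C3 at 2.49 Å at the transition state. For reference on the heavy-atom pair, the calculation has C5-C3 at 1.55 Å in the reactant, and it has C2-N9 at 1.49 Å in the product. The mode that goes with this structure is a single imaginary frequency of 1167i cm-1.

How far has each bond come? On the hydrogen shift: C2-H2 has made 58% of its change in bond order at the transition state, and C3-H2 has made 51% of its change in bond order. On the heavy atoms: C5-C3 has made 75% of its change in bond order, and C2-N9 has made 21% of its change in bond order. The bond orders behind these shares compare as follows for the forming pair: the bond order of C2-N9 at the transition state, 0.20, is smaller than that of C3-H2, 0.49. For the breaking pair, the bond order of C2-H2 at the transition state, 0.40, is larger than that of C5-C3, 0.25. Averaged over the set, the four forming and breaking bonds have made 51% of their change in bond order on average at the transition state, and the calculation gives a synchronicity of 0.80 at the transition state.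

The cyano unit itself is worth a line. The calculation gives a C4-N9 bond order of 2.49 at the transition state and a C5-C4 bond order of 1.39.

Charges, as a side note on where the electrons sit. For the carbon that C3 leaves, the calculation gives C5 with a charge of -0.12 e in the reactant and C5 with a charge of -0.32 e at the transition state. For the nitrogen it gives N9 with a charge of -0.25 e in the reactant and N9 with a charge of -0.39 e at the transition state. For the carbinol carbon it gives C2 with a charge of -0.03 e in the reactant and C2 with a charge of 0.11 e at the transition state.

Energies. The calculation gives a barrier of 87.2 kcal/mol above the reactant. Between the two sides it gives a reaction energy that comes to 18.7 kcal/mol. For the way back it gives a reverse barrier of 68.5 kcal/mol above the product.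

Verdicts, item by item. On the height: the blind forecast of 78.0 kcal/mol for the barrier was 9.2 kcal/mol too low. On the position of the saddle point: the blind forecast that the transition state would be late does not hold: the saddle point is central. On the bond to nitrogen: the blind forecast of 1.95 Å for C2-N9 at the transition state was 0.43 Å too short. On the carbon-carbon bond: the forecast of 2.15 Å for C5-C3 was 0.34 Å too short.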